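Here is the step to study: `[Pd+:2]<-1(<-[P:5](C)(C)C)([c:4]2c(c(Br)ccc2)N(C2NCCN=2)CC=C)(<-[P:3](C)(C)C)<-[CH2:1]=[CH2:6]1>>[Pd+:2]<-1([CH2:6][CH2:1][c:4]21c(c(Br)ccc2)N(CC=C)C1=NCCN1)(<-[P:5](C)(C)C)<-[P:3](C)(C)C`. Start at the bromine on the benzene ring. The next ring carbon holds a nitrogen, and that nitrogen carries an allyl group and an imidazoline ring, joined through the ring carbon that sits between its ring nitrogens. The ring carbon after that is C4, and C4 is bonded to Pd2. Besides the aryl group, Pd2 holds ethylene side-on through C1 and C6, along with P3 and P5, each phosphorus carrying its methyl groups. The ligands on Pd2 at the start include two trimethylphosphine ligands. OrbMol v2 (a neural network potential) supplied energies and structures. The whole is a cation with one charge, treated without a counterion. The change drawn is an insertion of an alkene into a bond between cationic palladium and an aryl carbon. In the drawing C4-C1 forms while Pd2-C1 breaks and Pd2-C4 loosens. On the far side of the drawing, the new chain runs from Pd2 through C6 and C1 to C4. This is a single step of the cycle, from a complex taken as formed. The alkene starts near the plane of the other ligands, so no turn from an upright form is in the barrier. On Pd2, C4 lies opposite P3 at the start and C6 opposite P5 at the end; forms with the ligands rearranged were not examined.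

The forecaster had the structures, the type of step, the method and a remark on the start, and no number. The forecaster pictured a square-planar cation with the small, strongly donating phosphines side by side and C4 already next to the alkene. The forecaster judged the amino group beside C4 to be the probable crowding partner, pressing the alkene into place, mildly unsettling the start and helping the aryl swing toward C1. Aryl groups migrate readily, the forecaster reasoned, because their π system can bridge to the incoming carbon while the metal bond is only partly lost. Against that, the forecaster reasoned, the electron-rich phosphines left the metal less electrophilic and held the alkene firmly, which pointed to a moderate barrier. The saddle was pictured as a compact ring of Pd2, C4, C1 and C6, a fairly early to mid carbon-carbon formation, with Pd2-C4 stretching only a little, as the ipso carbon stayed attached through the arene. The forecaster judged it favourable that the product traded a metal-aryl bond and an alkene π bond for a carbon-carbon sigma bond and a metal-alkyl bond. Yet it had only a weak ipso contact to fill the open site on Pd2, in a strained chelate, and that was taken to cut the exothermicity.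

Now for what the calculation found. What does the new carbon-carbon contact do? At the top C4-C1 measures 2.02 Å; it is 2.68 Å at the outset and 1.52 Å at the finish. What happens to the metal's hold on the aryl carbon? At the outset Pd2-C4 is 2.05 Å, at the top 2.15 Å. And the alkene carbon under attack? At the outset Pd2-C1 is 2.40 Å, at the top 2.34 Å, at the finish 2.71 Å. Pd2-C6 is 2.12 Å at the top and 2.06 Å at the finish. At the outset C6-C1 is 1.35 Å, at the top 1.42 Å, at the finish 1.52 Å. What about the phosphines? At the outset Pd2-P3 is 2.42 Å, at the top 2.32 Å, at the finish 2.24 Å. Pd2-P5 reads 2.35 Å at the top, against 2.29 Å at the outset and 2.43 Å at the finish. C4 stays on Pd2 at the end in a looser hold, drawn as an arrow.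

OrbMol v2 was fitted to ωB97M-V/def2-TZVPD, and a small network trained at this level on similar steps corrected its electronic energies. On to the energies. The measure is gas-phase electronic energy, from the starting form, except where stated. The step has to clear a 9.1 kcal/mol barrier in electronic energy. The barrier belongs to a single initial conformer. Next on the page comes a free energy barrier of 9.2 kcal/mol at 298 K and one atmosphere (low modes treated after Grimme). The thermal terms were taken from the uncorrected potential. The step ends 11.5 kcal/mol below its start in electronic energy. In free energy at 298 K the end lies at -11.5 kcal/mol against the start. Jot down as well a return barrier of 20.6 kcal/mol in electronic energy.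

Time to score the forecast. The guess for the barrier in electronic energy, 16.0 kcal/mol, came out 6.9 kcal/mol too high. The guess for the end minus the start in electronic energy, -12.0 kcal/mol, ended up 0.5 kcal/mol too low. For C4-C1 at the saddle point the forecast came to 2.00 Å, 0.02 Å too short. On Pd2-C4 at the saddle point the forecaster named 2.14 Å, which is 0.01 Å too short.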